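How high is the barrier to turning the bond between the two ring systems in this molecule? An answer begins with the drawing, and the moving bond is found before any estimate is made.

Here is the structure: `C[C@H](C(C)(C)C)[NH:8][c:4]1n2ncnc2n[c:9]([Cl:1])[c:10]1-[c:6]1[cH:2]cc(C#N)c[c:7]1[F:3]`. The origin of coordinates and energies is a neural network potential named OrbMol v2. The moving part is C10-C6, which links a fused triazole and pyrimidine ring system to a benzene ring with a nitrile group opposite C6. The amine nitrogen N8 also carries a branched alkyl group ending in a tert-butyl unit. The motion is the passage of two linked aromatic rings through a common plane. Next to the axis, C4 bears a nitrogen substituent, C9 bears a chlorine, C7 bears a fluorine and C2 bears a hydrogen. Going through the plane brings C4 past C2 and C9 past C7.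

The forecaster read the bond as a hindered biaryl axis, with only the hydrogen on C2 leaving any room beside it. At the outset, the forecaster placed the rings well out of line yet short of perpendicular, reasoning that a weak contact from the amine hydrogen to the fluorine, or to the electron cloud of the benzene ring, might tilt them. For the passage, the forecaster saw chlorine and fluorine forced together, pressed both by their size and by the electron pairs they carry, while the amine, opposite them, met only a small hydrogen. Relief seemed available, since the angles at C10 and C6 could splay, the rings could bend and the central bond could stretch. The amine could also turn its hydrogen rather than its branched alkyl group toward the passing ring, though the fused triazole limited that freedom. The forecaster mistakenly treated overlap between the rings as lost on the passage, though turning into a common plane increases it, and counted the supposed loss for little, the outset being already out of line. On these grounds the forecaster settled on a moderate barrier.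

The calculation is taken in order, with geometry first. The potential was trained to match ωB97M-V/def2-TZVPD. At the outset the angle between the two ring planes is about 70°, at the top 8°, at the finish about 70°. For the twist at the start the guess stood at 65°, about 5° too narrow. The framework around the moving bond comes next. C10-C6 runs from 1.48 Å through 1.50 Å at the top to 1.48 Å. At the top the angle C10-C6-C2 comes to 118°; it is 121° at the outset and 122° at the finish. The torsion angle C4-C10-C6-C7 measures -179° at the top. The contacts on the passage follow. Where C4 passes C2, the nearest approach is N8···H2 at 2.16 Å. At the top, where C9 meets C7, Cl1···F3 is down to 2.65 Å.

Energy closes the answer, and its reference is stated before its value. The measure is gas-phase electronic energy, from the starting minimum. The path crests at a saddle point 25.8 kcal/mol above the start. The path began from a single initial conformer. The forecast is marked against that value. For the barrier the guess was 16.5 kcal/mol, 9.3 kcal/mol too low. The end of the path completes the profile. End minus start comes to 0.1 kcal/mol, and the two count as level. A complete answer also names its limit. The passage with C4 facing C7 was not computed.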